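How high is the barrier for `C[C:3](=O)[O:6][C:5](C(=O)O)=[CH2:9]>>C[C:3](=O)[CH2:9][C:5](C(=O)O)=[O:6]`, and what does its transition state look like?

The forecaster pictured an acyl group migrating from oxygen to carbon within one molecule. Before we follow that thought, read the drawing with me atom by atom. In the reactant, C3 carries a methyl group and a doubly bonded oxygen, and it is joined through O6 to C5. C5 carries the carboxylic acid group and is doubly bonded to the methylene end, C9. In the product, C3 is bonded to C9, O6 sits on C5 as a carbonyl oxygen, and the carboxylic acid group has stayed on C5. So at C3 one bond is exchanged for another: C3-C9 forms and C3-O6 breaks. At C5, the partner bonds follow suit on paper: C5-O6 rises to a double bond and C5-C9 drops to a single bond.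

Now back to the forecaster. The forecaster pictured C3, O6, C5 and C9 closing into one ring of four atoms, with C3 bound weakly to both O6 and C9. It reasoned that such a four-centred shift would suffer from poor orbital overlap. The forecaster thought that C9 would attack C3 as a nucleophile attacks an electrophile. It argued that the carboxylic acid group on C5 would make C9 a poorer nucleophile and add to the barrier. The forecaster judged that the tight ring would keep both partial bonds short, with C3-O6 the shorter of the two. The forecaster reasoned that the exchange at C3 would be nearly symmetric. It expected the step to release a moderate amount of energy, since a ketone carbonyl and a carbon-carbon single bond should be worth more than an enol double bond and an ester carbon-oxygen single bond. With those two points in hand, the saddle point should sit roughly midway between the two ends, in a central position.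

Keep those expectations in mind, and let us take the calculation one question at a time. Its saddle point has a single imaginary frequency of 639i cm-1, the mark of a single motion carrying the molecule across the pass. Take the bond that breaks: the calculation has C3-O6 measuring 1.37 Å at the reactant end of the path, and then C3-O6 measuring 1.98 Å at the transition state. The forecast of 1.85 Å for C3-O6 is 0.13 Å shorter than the calculated value and counts as a hit. Turn now to the new bond on the other side of the ring. The path closes with C3-C9 measuring 1.54 Å at the product end of the path, and the saddle point stands at C3-C9 measuring 2.24 Å at the transition state. The forecast of 2.05 Å for C3-C9 is 0.19 Å shorter than the calculated value.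

How much does it cost to reach this geometry? For the energies, the level is ωB97M-V/def2-TZVP//B3LYP-D3(BJ)/def2-SVP in the gas phase and the energies are given in electronic energy, unless something else is named; a barrier is counted from the minimum at the reactant end of the path. For the step as a whole, the calculation has a reaction energy in electronic energy between the minima at the two ends of the path at ωB97M-V/def2-TZVP//B3LYP-D3(BJ)/def2-SVP in the gas phase that comes to -2.4 kcal/mol. Now the climb itself: on the geometries optimised at B3LYP-D3(BJ)/def2-SVP, the saddle point's and those of the minima on both sides, the barrier in electronic energy above the minimum at the reactant end of the path in the gas phase comes to 50.5 kcal/mol at B3LYP-D3(BJ)/def2-SVP, 54.1 kcal/mol at M06-2X/def2-TZVP and 51.0 kcal/mol at ωB97M-V/def2-TZVP. The blind forecast of 43.0 kcal/mol for the barrier in electronic energy above the minimum at the reactant end of the path at ωB97M-V/def2-TZVP//B3LYP-D3(BJ)/def2-SVP in the gas phase lies 8.0 kcal/mol under the calculated value.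

That leaves the look of the transition state, and for this question we need bond orders. Bond orders are Wiberg bond orders in the IAO basis and charges are IAO charges, at B3LYP-D3(BJ)/def2-SVP. At the saddle point, the two bonds at C3 show a bond order of 0.29 for C3-C9 at the transition state and a bond order of 0.31 for C3-O6. The two bonds at C5 show a bond order of 1.33 for C5-O6 and a bond order of 1.41 for C5-C9. Now compare each bond at C3 with where it is heading. C3-C9 has covered 30% of the way to its product bond order, and C3-O6 has covered 70% of the way to its product bond order. In the motion across the pass, of the stretching of the two forming and breaking bonds in the imaginary mode, C3-O6 makes up 53%. Along the path the bonds change in one stage. On average the two forming and breaking bonds stand at 50% of their change in bond order at the transition state. The blind forecast that the transition state would be central holds: the saddle point is central.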